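`C=C(C)N=[C:4]=[O:3].N=[CH2:8]`

The ring in which the bonds change holds four atoms at the saddle point, C4, C8, H8 and O3, and the reaction as drawn is `C=C(C)N=[C:4]=[O:3].N=[CH2:8]>>[H]/N=[CH:8]\[C:4](=N/C(=C)C)[OH:3]`. A carbon-carbon bond forms, a hydrogen-oxygen bond forms, a carbon-hydrogen bond breaks and a carbon-oxygen double bond becomes a single bond: this step and the other members of its class, steps that start from two molecules, taken from a public data set and computed anew, share this pattern of bonds. Membership goes by the changing bonds and by which of them share an atom, not by what else the molecules bear; the largest member has 10 non-hydrogen atoms. One molecule, `C=C(C)N=[C:4]=[O:3]`, is an isocyanate: C4 carries two double bonds, one to O3 and one to a nitrogen, and that nitrogen bears an isopropenyl group, a carbon with a methyl group and a methylene end. The other molecule, `[CH2:8]=N`, is methanimine: C8 bears two hydrogens, H8 among them, and a double bond to a nitrogen that carries one hydrogen. C4-C8 forms between the carbon of the isocyanate and the carbon of the imine. C8-H8 breaks and O3-H8 forms in the same step, with H8 the atom shared by both bonds. C4-O3 drops to a single bond. In the product, `[H]/N=[CH:8]\[C:4]([OH:3])=N/C(=C)C`, C4 bears the new hydroxyl group of O3 and the former H8, the new bond to C8 and its double bond to the nitrogen with the isopropenyl group, while C8 bears one hydrogen and the double bond to the nitrogen that came from methanimine. In this class two molecules meet at the saddle point; level, geometries and harmonic frequencies: B3LYP-D3(BJ)/def2-SVP, gas phase; both barriers count from the separated molecules. No vibration is ever at rest; what all of them keep at absolute zero is the zero-point energy, and its change enters the barrier. For this step the calculation gives 70.3 kcal/mol in electronic energy and 69.2 kcal/mol with zero-point energy: its correction is -1.1 kcal/mol. 86 of this class's steps give a median correction of -2.0 kcal/mol; their middle four fifths span -2.9 kcal/mol to -1.0 kcal/mol; the step told here lies inside that range. On a further step of the class take 2.0 kcal/mol off the electronic barrier and keep a margin of 1.0 kcal/mol: that held in at least four of five counted steps. For this step the median correction gives 68.3 kcal/mol, the computed barrier 69.2 kcal/mol: a gap of 0.9 kcal/mol, inside the margin. On the same geometries the more reliable ωB97M-V/def2-TZVP gives this step an electronic barrier of 78.2 kcal/mol.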